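`c1(c2c(c(c(O)c1C)C)CC(O2)(C)C)C(=O)Nc1c(n(C)[c:8]([n:1]([c:10]1[NH2:4])-[c:5]1[cH:6]ccc(C)[c:9]1[CH3:2])=[O:3])=O`
`c1c[cH:18][c:14]([c:16](C)c1Cl)-[n:13]1[c:17](n(c2[c:12]1[n:15]ccc2)CC=C)=O`

We start with a six-membered ring holding two nitrogens and two carbonyl groups; N1 is one of those nitrogens, and the other carries a methyl group. Through N1-C5 this ring holds a benzene ring with methyl groups on neighbouring carbons. An amide link on the same ring leads out to a third ring system, a benzene ring fused to a five-membered ring that contains an oxygen. This is `c1(c2c(c(c(O)c1C)C)CC(O2)(C)C)C(=O)Nc1c(n(C)[c:8]([n:1]([c:10]1[NH2:4])-[c:5]1[cH:6]ccc(C)[c:9]1[CH3:2])=[O:3])=O`, compound P. Next to it we write a pyridine ring fused to a five-membered ring with two nitrogens. One of them holds a propenyl chain, and the other, N13, holds a benzene ring through N13-C14, with a chlorine and a methyl group on neighbouring carbons. This is `c1c[cH:18][c:14]([c:16](C)c1Cl)-[n:13]1[c:17](n(c2[c:12]1[n:15]ccc2)CC=C)=O`, compound Q. Both axes join a ring nitrogen to a benzene carbon. What differs at the axis is the ring around that nitrogen: six-membered at N1, five-membered at N13.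

Each shows the passage of two joined aromatic rings through one plane. We want numbers for that turn, and we take them all from one place. OrbMol v2 (a neural network potential) provided the energies and geometries. We begin on the board with compound P and name the neighbours of its axis. Around N1-C5 of compound P, C10 bears an amino group, C8 bears a carbonyl oxygen, C9 bears a methyl group and C6 bears a hydrogen. We then swing one ring round until those neighbours meet. In the flat form of compound P C10 lines up with C6, and C8 with C9. Now we write energies beside the drawing. Barriers start from the starting form, as gas-phase electronic energy. We arrive at a saddle point 30.5 kcal/mol above the start for compound P. One starting conformer of each molecule was followed. The end of compound P lies at 0.1 kcal/mol against the start, which counts as level. Before the turn the twist of one ring against the other of compound P is about 80°, at the saddle point 17°, after the turn about 85°. The dihedral angle C10-N1-C5-C9 of compound P measures -162° at the transition state. At the saddle point, where C10 of compound P meets C6, N4···H6 is down to 2.22 Å. Where C8 of compound P passes C9, O3···H2 closes to 2.32 Å at the transition state. The potential was built to copy ωB97M-V/def2-TZVPD. At the transition state the angle N1-C5-C9 of compound P comes to 124°; it is 120° before the turn and 119° after the turn. Before the turn N1-C5 of compound P is 1.44 Å, at the transition state 1.45 Å, after the turn 1.44 Å. Each molecule has a single computed transition state here, and more may exist. We move across the board to the second drawing. Next to the axis of compound Q, C17 bears a carbonyl oxygen, C12 belongs to a fused ring, C18 bears a hydrogen and C16 bears a methyl group. We swing this ring round in the same way. At the transition state C12 of compound Q faces C18 and C17 faces C16. We then write down a climb of 20.5 kcal/mol to the saddle point for compound Q. End minus start of compound Q comes to 0.0 kcal/mol, and the two count as level. Before the turn the angle between the two ring planes of compound Q is about 60°, at the transition state 8°, after the turn about 60°. On the edge where C12 of compound Q faces C18, the closest contact at the transition state is N15···H18 at 1.97 Å. Now we set the two climbs side by side. Compound Q passes over a barrier 10.0 kcal/mol lower than that of compound P. We look back at the two drawings, with their different rings and side groups. These are different molecules, so a gap in barrier need not come from the axis alone.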